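Bonds to make and break, read straight off `N/[CH:4]=[CH:7]/[CH:9]=[C:2]=O>>N[C@@H:4]1[C@H:9]2[C:2](=O)[C@H:7]21`: C4-C9 and C7-C2 are the new ones, while C4-C7 and C9-C2 each drop to a single bond. What changes in this step is this: two carbon-carbon bonds form and two carbon-carbon double bonds become single bonds; the class of this step holds steps that start from one molecule, taken from a public data set and computed anew, that share one pattern of such changes with it. The sorting looks at the changing bonds and at which of them share an atom, at nothing beyond in the molecule; the members hold up to 9 non-hydrogen atoms.

The reactant is an open chain of four carbons, running C4, C7, C9, C2, and it ends in a ketene unit: C9 is double-bonded to C2, and C2 carries the oxygen by a second double bond. C4 bears the amino group and one hydrogen. C7 and C9 bear one hydrogen each, and C2 bears none. The C4-C7 double bond is drawn trans, with the amino group and C9 on opposite sides of it. C7 and C9 are joined by a bond drawn single.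

The product is a bicyclobutanone. C4-C9 closes a three-membered ring of C4, C7 and C9, C7-C2 closes a three-membered ring of C2, C7 and C9, and the two rings share C7-C9. C2 is now a ketone carbon bonded to C7 and C9. C4, now bonded to C7 and C9, bears the amino group on a ring carbon, and C4, C7 and C9 are drawn as stereocentres.

One level throughout, B3LYP-D3(BJ)/def2-SVP, gas phase, geometries and harmonic frequencies included; in this class one molecule passes through the saddle point; each barrier is taken from the minimum at the reactant end of the path. The energy that vibrations keep at absolute zero, the zero-point energy, differs between starting point and saddle point: that difference is added to the electronic barrier. In electronic energy the barrier is 48.0 kcal/mol, with zero-point energy 47.1 kcal/mol: this step's correction comes to -0.9 kcal/mol. Over 45 counted steps of the class: a median correction of -1.7 kcal/mol, -2.5 kcal/mol to -0.2 kcal/mol for four in five; this step's correction lies inside that range. The rule to carry over: electronic barrier less 1.7 kcal/mol gives the barrier with zero-point energy, within 1.5 kcal/mol for at least four in five counted steps. What the median correction gives here, 46.3 kcal/mol, misses the computed 47.1 kcal/mol by 0.8 kcal/mol: inside the margin.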